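`C[SiH:6](C)[CH2:3][C:7](c1ccc([N+](=O)[O-])cc1)=[O:2]>>C[SiH:6](C)[O:2][C:7](c1ccc([N+](=O)[O-])cc1)=[CH2:3]`

`C[SiH:6](C)[CH2:3][C:7](c1ccccc1)=[O:2]>>C[SiH:6](C)[O:2][C:7](c1ccccc1)=[CH2:3]`

Read from left to right, both reactions drawn here are of one class: each is a 1,3-shift of a silyl group from carbon to oxygen.

The two structures differ at a single ring position: the nitro member carries a nitro group there, and the hydrogen member carries a hydrogen atom. That position belongs to a benzene ring and lies opposite the ring carbon bonded to C7. Each reactant is an aryl ketone, with C7 as the carbonyl carbon, double-bonded to O2. Besides the ring, C7 is bonded to the methylene carbon C3. C3 is bonded in turn to Si6, the silicon atom of a dimethylsilyl group, which also bears one hydrogen atom. In both members, Si6-O2 forms and Si6-C3 breaks. As drawn, C3-C7 rises to a double bond and C7-O2 drops to a single bond. The reacting atoms are therefore Si6, C3, C7 and O2. The changed group stands on none of these four atoms, and its ring carbon is bonded to none of them; it is further off, across the ring from the carbon that joins the ring to C7. Each product is a silyl enol ether: C3 is now a terminal methylene carbon, and O2 links C7 to Si6. The ring remains bonded to C7, and the nitro member's product still bears its nitro group at the original ring position.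

No structure is optimised anew for either level: the geometries are those of B3LYP-D3(BJ)/def2-SVP; two barriers that lie 1.0 kcal/mol or less apart count as too close to call; the barriers are told in electronic energy, in the gas phase; for either member a barrier is the height above the reactant at its lowest located minimum.

For the nitro member the barrier at B3LYP-D3(BJ)/def2-SVP is 33.8 kcal/mol, for the hydrogen member it is 31.9 kcal/mol: the two lie 1.9 kcal/mol apart, and the hydrogen member has the lower barrier.

The barriers at ωB97M-V/def2-TZVP are 30.3 kcal/mol for the nitro member and 28.1 kcal/mol for the hydrogen member: the hydrogen member has the lower one, by 2.2 kcal/mol.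

Set against B3LYP-D3(BJ)/def2-SVP, ωB97M-V/def2-TZVP moves the nitro member's barrier by -3.5 kcal/mol and the hydrogen member's by -3.8 kcal/mol; the gap, the hydrogen member's barrier less the nitro member's, goes from -1.9 kcal/mol to -2.2 kcal/mol: a move of 0.3 kcal/mol.

For the 196 pairs counted in this class, which 185 reactions make up, barriers move by 3.4 kcal/mol in the median, gaps by 0.4 kcal/mol, each taken without its sign; in eight of ten pairs the gap moves by 0.8 kcal/mol at most; counted over the 127 pairs whose gap is called at B3LYP-D3(BJ)/def2-SVP: the same order at ωB97M-V/def2-TZVP in 117, the other order in none, too close to call in 10; this pair is one of those counted.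

With a further pair of the class in view, the gap at ωB97M-V/def2-TZVP is usually found within 0.8 kcal/mol of the gap at B3LYP-D3(BJ)/def2-SVP; a single barrier is another matter: its median move, 3.4 kcal/mol, is at least twice the gap's, 0.4 kcal/mol; the 0.8 kcal/mol comes from the spread of the gaps' moves and holds nothing of the error of either level.

Here the gap moves by 0.3 kcal/mol and so lies within the 0.8 kcal/mol that eight of ten keep; the hydrogen member has the lower barrier at B3LYP-D3(BJ)/def2-SVP and at ωB97M-V/def2-TZVP alike: the order holds.

How often such an estimate holds was counted on some computed cases of the class; for further cases it may hold less often.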